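`C[C:9](=[CH2:8])[CH-:4][N+:3](c1cccc(Cl)c1)=[CH2:7]`

Which of the bonds C7-C8, N3-C7, C9-C8 and C4-C9 are made and which are broken in `C[C:9](=[CH2:8])[CH-:4][N+:3](c1cccc(Cl)c1)=[CH2:7]>>C[C:9]1=[CH:4][N:3](c2cccc(Cl)c2)[CH2:7][CH2:8]1`, and what are the molecules on its two sides?

The step drawn here, read from left to right, is a 1,5-electrocyclisation of a C-vinyl azomethine ylide.

C7-C8 has to be made: it is the new bond of the product side, and it joins two methylene ends. No atom leaves its partner, and what is gone on the product side is the second bond of two double bonds. N3-C7 drops to a single bond. C9-C8 drops to a single bond as well. C4-C9 rises to a double bond. The reactant is an open-chain molecule, neutral overall, with two formal charges: N3 bears the plus charge, and C4, a carbon with one hydrogen, bears the minus charge. N3 is bonded to C7, to C4 and to a chlorophenyl group, with the chlorine meta to N3. C7 and C8 each carry two hydrogens. C9 is bonded to C4 and C8 and bears a methyl group. The product is an uncharged five-membered ring of N3, C7, C8, C9 and C4, with one double bond in the ring and a neutral nitrogen at N3.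

Reaction energies are differences between the reactant and the product, each at its lowest located minimum; both levels are run on one set of geometries, from B3LYP-D3(BJ)/def2-SVP; all energies are electronic energies in the gas phase.

This step's reaction energy is -46.9 kcal/mol at B3LYP-D3(BJ)/def2-SVP and -50.8 kcal/mol at ωB97M-V/def2-TZVP: a shift of -3.9 kcal/mol.

Among the 124 steps counted for this class, shifts run from -8.1 kcal/mol to -3.9 kcal/mol in eight cases of ten, with a median of -6.4 kcal/mol; among those counted, this step lies at the upper end of that span.

With a further step of this class in hand, its reaction energy at B3LYP-D3(BJ)/def2-SVP less 6.4 kcal/mol stands for the one at ωB97M-V/def2-TZVP; 2.5 kcal/mol is the margin (how far that span reaches from its median); such a margin covers the move from one level to the other and says nothing of the error left at the second.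

On this step: -46.9 kcal/mol less 6.4 kcal/mol gives -53.3 kcal/mol; at ωB97M-V/def2-TZVP the calculation gives -50.8 kcal/mol, a gap of 2.5 kcal/mol, inside the margin.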